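What has to be made and broken in `Clc1cccc(/[N:1]=[CH:6]/[CH:4]=[CH:2]\[CH3:5])c1>>Clc1cccc([NH:1]/[CH:6]=[CH:4]\[CH:2]=[CH2:5])c1`, and what sits at the atoms involved?

H5-N1 has to form and H5-C5 has to break, and both of these bonds belong to the one hydrogen atom H5. The step drawn here, read from left to right, is a [1,5] sigmatropic shift of hydrogen from a methyl group, cis to the imine carbon and facing the lone pair of nitrogen, to the nitrogen of a 1-azadiene, giving a dienamine. The left-hand molecule is an imine: N1 is doubly bonded to C6, and the carbon chain running from C6 through C4 and C2 ends in the methyl carbon C5. On this side N1 carries a meta-chlorophenyl ring and holds no hydrogen. C5 carries three hydrogen atoms, and H5 is one of them. The right-hand molecule is an isomer of the left-hand one, a secondary amine: N1 now holds the former H5, and C5 has become a methylene end with two hydrogen atoms. Neither side bears a formal charge at any atom. Along the chain, the drawing differs at every link. C6-N1 drops to a single bond. C4-C6 rises to a double bond. C2-C4 drops to a single bond. C5-C2 rises to a double bond. The new C4-C6 double bond is drawn cis, with N1 and C2 on the same side of it.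

In this class one molecule becomes another; the geometries, the harmonic frequencies and the energies all come from one level, B3LYP-D3(BJ)/def2-SVP in the gas phase; a reaction energy here is the product side's energy less the reactant side's, taken between the reactant and the product, each at its lowest located minimum; 298.15 K, every species an ideal gas at 1 atm; the entropy term means minus the temperature times the entropy of the product side less that of the reactant side, so lost entropy shows as a plus. This step's reaction energy: 0.2 kcal/mol in electronic energy, 0.4 kcal/mol in free energy; the correction is +0.2 kcal/mol. This correction is made of +0.5 kcal/mol in zero-point energy and thermal enthalpy and -0.3 kcal/mol in the entropy term. Over all 17,607 computed steps in which one molecule becomes another, whatever their class, none larger than 26 non-hydrogen atoms, +0.1 kcal/mol is the median correction, and from -1.6 kcal/mol to +3.1 kcal/mol lie four in five; for a step whose class is not counted, that gives the rule by the count of molecules: the electronic reaction energy as it stands, margin 3.0 kcal/mol. Counting this class alone, 193 steps give a median correction of +1.1 kcal/mol, four in five between +0.3 kcal/mol and +1.9 kcal/mol; this step's own correction lies under that range. For a further step of the class: add 1.1 kcal/mol to its electronic reaction energy to obtain the one in free energy; margin 0.8 kcal/mol (how far that range reaches from its median: at least four in five of the counted steps stay within that margin); the two margins come from how far the corrections scatter; the error of the level itself is in neither; this class's margin exceeds half of its median correction (0.8 kcal/mol against 1.1 kcal/mol): four in five counted steps are corrected the same way, by anything from +0.3 kcal/mol to +1.9 kcal/mol, so the class's rule gives the sign rather than the amount. On this step the rule by the count of molecules adds nothing: 0.2 kcal/mol against 0.4 kcal/mol computed, 0.2 kcal/mol apart, inside the count's margin of 3.0 kcal/mol. By the class's rule the estimate is 0.2 kcal/mol plus 1.1 kcal/mol, or 1.3 kcal/mol: a gap of 0.9 kcal/mol to the computed 0.4 kcal/mol, outside that rule's margin of 0.8 kcal/mol; here the rule by the count of molecules comes nearer.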